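Which bonds have to be made and broken in `COc1ccc([C:6]#[N+:9][CH2-:4])cc1.C[C:3]#[CH:1]>>COc1ccc([C:6]2=[N:9][CH2:4][C:3](C)=[CH:1]2)cc1`? You have to make two, C6-C1 and C4-C3, and you break none outright. As drawn, from left to right, this step is a 1,3-dipolar cycloaddition of a nitrile ylide to an alkyne.

What stands on the left? The ylide is `[CH2-:4][N+:9]#[C:6]c1ccc(OC)cc1`. Its C6 is triply bonded to N9, which carries the formal positive charge, and N9 is singly bonded to C4, a methylene carbon with the formal negative charge. C6 also bears a phenyl ring with a methoxy group para to that bond. Its partner is propyne, `[CH:1]#[C:3]C`, in which C1 is the terminal carbon with one hydrogen and C3 bears the methyl group.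

And on the right? You find `COc1ccc([C:6]2=[N:9][CH2:4][C:3](C)=[CH:1]2)cc1`, a neutral molecule with a five-membered ring that contains one nitrogen. Read the ring from the aryl-bearing carbon: C6 is doubly bonded to N9, N9 is singly bonded to C4, C4 is bonded to C3 through a new bond, C3 is doubly bonded to C1, and a new bond joins C1 to C6. What has become of the alkyne's triple bond? C1-C3 is drawn double on the product side.

Both levels are run on one set of geometries, from B3LYP-D3(BJ)/def2-SVP; a reaction energy is the difference between the separate, relaxed molecules of the two sides; electronic energies in the gas phase are used throughout. At B3LYP-D3(BJ)/def2-SVP this step's reaction energy is -91.8 kcal/mol; at ωB97M-V/def2-TZVP it is -94.9 kcal/mol: a shift of -3.1 kcal/mol. Among the 296 steps counted for this class, shifts run from -4.5 kcal/mol to -2.2 kcal/mol in eight cases of ten, with a median of -2.9 kcal/mol; among those counted, this step lies inside that span. Given a further step of the class, the class's rule gives that step's reaction energy at ωB97M-V/def2-TZVP as the one at B3LYP-D3(BJ)/def2-SVP less 2.9 kcal/mol, usually to within 1.6 kcal/mol (how far that span reaches from its median); it is the shift's spread that the margin measures: how near either level comes to the true value is another matter. This step by the rule: -91.8 kcal/mol less 2.9 kcal/mol comes to -94.7 kcal/mol; the calculation at ωB97M-V/def2-TZVP has -94.9 kcal/mol; the difference, 0.2 kcal/mol, is inside the margin.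

How often such an estimate holds was counted on some computed cases of the class; for further cases it may hold less often.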